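`C/[N:1]=[N+:4](\C)[N-:2]C(=O)C(F)(F)F.COC[CH:8]=[CH2:5]>>COC[C@H:8]1[N:2](C(=O)C(F)(F)F)[N:4](C)[N:1](C)[CH2:5]1`

`CC(=O)[N-:2]/[N+:4](C)=[N:1]/C.COC[CH:8]=[CH2:5]>>COC[C@H:8]1[N:2](C(C)=O)[N:4](C)[N:1](C)[CH2:5]1`

The two reactions shown share their class: either one, taken from left to right as drawn, is a 1,3-dipolar cycloaddition of an azimine to an alkene.

The trifluoroacetyl member and the acetyl member share one alkene, `[CH2:5]=[CH:8]COC`, whose C8 bears the methoxymethyl group and whose C5 is a terminal methylene carbon. Each left-hand side pairs that alkene with an azimine, a chain of three nitrogens: N1 carries a methyl group and is double-bonded to N4, N4 carries a methyl group and the positive formal charge, and N2 carries the negative formal charge and an acyl group. The azimine of the trifluoroacetyl member is `C/[N:1]=[N+:4](\C)[N-:2]C(=O)C(F)(F)F`, that of the acetyl member `C/[N:1]=[N+:4](\C)[N-:2]C(C)=O`. Each right-hand side is one molecule with a saturated ring of five atoms, running C8, N2, N4, N1, C5 and closing back to C8: `COC[C@@H]1CN(C)N(C)N1C(=O)C(F)(F)F` for the trifluoroacetyl member, `COC[C@@H]1CN(C)N(C)N1C(C)=O` for the acetyl member.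

In both reactions, N1-C5 and N2-C8 are new bonds on the right-hand side. N1-N4 drops to a single bond, C5-C8 drops to a single bond, and the formal charges on N4 and N2 are gone.

The one group that is changed is the acyl group on N2, an atom that gains a bond to C8. Its carbonyl carbon, next to N2 on both sides, bears a trifluoromethyl group in the trifluoroacetyl member and a methyl group in the acetyl member.

Either member's reaction energy is a difference between the separate, relaxed molecules of the two sides: right-hand side less left-hand side; two reaction energies within 1.0 kcal/mol of each other are too close to call; otherwise the more negative one is named as the lower; at neither level is a structure relaxed again: reactants and products stand as optimised at B3LYP-D3(BJ)/def2-SVP; the reaction energies compared are electronic ones, for the gas phase.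

At B3LYP-D3(BJ)/def2-SVP, -51.5 kcal/mol is computed as the reaction energy of the trifluoroacetyl member, -52.1 kcal/mol as that of the acetyl member; the two differ by 0.6 kcal/mol: too close to call.

The trifluoroacetyl member has a reaction energy of -51.9 kcal/mol at ωB97M-V/def2-TZVP, the acetyl member one of -53.8 kcal/mol; the two differ by 1.9 kcal/mol, with the acetyl member the lower.

The acetyl member's reaction energy less the trifluoroacetyl member's equals the energy of an exchange on paper, in which the acetyl member's reaction runs forwards and the trifluoroacetyl member's backwards.

As the level changes, the trifluoroacetyl member's reaction energy shifts by -0.4 kcal/mol, the acetyl member's by -1.7 kcal/mol; that takes the difference from -0.6 kcal/mol to -1.9 kcal/mol: a change of 1.3 kcal/mol.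

For this class the count runs over 289 pairs, which draw on 214 reactions: a pair's difference changes by a median of 0.8 kcal/mol, against 1.4 kcal/mol for a reaction energy alone, both as sizes; in eight pairs out of ten the change is 1.4 kcal/mol or less; ranking is possible at B3LYP-D3(BJ)/def2-SVP for 224 pairs: at ωB97M-V/def2-TZVP the ranking comes out the same in 203, opposite in none, too close to call in 21; the pairs counted for the class include this pair.

For a pair of the class that was not counted, estimate the difference at ωB97M-V/def2-TZVP by the one at B3LYP-D3(BJ)/def2-SVP; eight times out of ten the two lie within 1.4 kcal/mol; of the 224 ranked pairs the ranking survives in 203; for a single reaction energy the median shift is 1.4 kcal/mol: above a difference's 0.8 kcal/mol, yet under twice that; the counts compare one setting with the other and give no verdict on either level.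

Held against that rule, this pair's difference changes by 1.3 kcal/mol, within the rule's 1.4 kcal/mol; no ranking can be given at B3LYP-D3(BJ)/def2-SVP; at ωB97M-V/def2-TZVP the acetyl member is the lower.

How often such an estimate holds was counted on some computed cases of the class; for further cases it may hold less often.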